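`[CH:1]#[N+:2][NH-:7].CC[C:6](C)=[CH2:4]`

The bonds change inside a ring of five atoms: C1, N2 and N7 from one partner, C4 and C6 from the other. The three-atom partner is `[CH:1]#[N+:2][NH-:7]`, a chain with a hydrogen-bearing carbon C1 at one end, a positively charged N2 in the middle and a negatively charged nitrogen N7, which carries one hydrogen, at the other end. The alkene is `CC[C:6](C)=[CH2:4]`. Its C4 is a plain methylene end, while C6 carries a methyl and an ethyl group. The whole change is written as `[CH:1]#[N+:2][NH-:7].CC[C:6](C)=[CH2:4]>>CC[C@:6]1(C)[CH:1]=[N:2][NH:7][CH2:4]1`.

Reading the product `CC[C@:6]1(C)[CH:1]=[N:2][NH:7][CH2:4]1` against the two starting molecules shows what has to happen. C1-C6 forms. N7-C4 forms. C1-N2 is drawn triple in the reactant and double in the product. C6-C4 drops to a single bond. C6 ends up with four different carbon neighbours: C1, C4, the methyl group and the ethyl group. The product is a five-membered ring with one double bond, and N7 keeps its hydrogen.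

Several things are open for anyone who wants to use such a ring closure. How high is the climb? Where on the way does the top lie? How long are the two new bonds at the points along the way, and does the path have any resting place between the starting complex and the ring?

Some conventions come ahead of the numbers. On energies, what follows is electronic energy at B3LYP-D3(BJ)/def2-SVP in the gas phase wherever nothing else is named, with each barrier counted from the complex of the two partners. On the bonds, the bond orders are of Wiberg's kind, in the IAO basis and the charges are IAO charges.

Now walk the path from the reactant end, keeping an eye on the two gaps that must close, the carbon-carbon one at the substituted end of the alkene and the nitrogen-carbon one at the methylene end. In the calculation, at 24% of the stretch of the path in which the bonds change the electronic energy at B3LYP-D3(BJ)/def2-SVP in the gas phase is 13.2 kcal/mol above the complex of the two partners, with C1-C6 at 2.39 Å (bond order 0.18), N7-C4 at 2.48 Å (0.17).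

The next thing to ask is where the top is. According to the computed path, the transition state comes at 32% of the stretch of the path in which the bonds change. There the optimised saddle point stands at a barrier of 13.8 kcal/mol in electronic energy above the complex of the two partners at B3LYP-D3(BJ)/def2-SVP in the gas phase. A single-point energy on the same geometry yields a barrier of 15.6 kcal/mol in electronic energy above the complex of the two partners at ωB97M-V/def2-TZVP//B3LYP-D3(BJ)/def2-SVP in the gas phase. As to its character, judged by how far the bond changes have come, the transition state is early.

What about a resting place on the way? On that, the path runs in one stage.

How do the two new bonds stand relative to each other? For the carbon-carbon bond, C1-C6 is half changed at 48% of the stretch of the path in which the bonds change. For the nitrogen-carbon bond, N7-C4 is half changed at 53% of that stretch.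

Beyond the top the same two distances are the things to watch, now along with the energy relative to the starting complex. On the product side, at 74% of the stretch of the path in which the bonds change the electronic energy at B3LYP-D3(BJ)/def2-SVP in the gas phase is 12.6 kcal/mol below the complex of the two partners, with C1-C6 at 1.78 Å (bond order 0.81), N7-C4 at 2.00 Å (0.74).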